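Student: What comes apart in this ring, in what order, and how high is the climb?

Tutor: Let's start with what stands on the ring in `COC(=O)[C:10]1=[C:6](OC(C)C)[O:3][C:8](=[O:2])[C:5]1=[O:1]`. The ring as drawn has five atoms. C10 carries the methyl ester group, and it shares the ring's carbon-carbon double bond with C6. C6 carries the isopropyloxy group and is bonded to the ring oxygen O3. C8 and C5 are joined to each other, and each holds a carbonyl oxygen: O2 on C8, O1 on C5. C5 is also bonded to C10.

Written out, the step is `COC(=O)[C:10]1=[C:6](OC(C)C)[O:3][C:8](=[O:2])[C:5]1=[O:1]>>COC(=O)[C:10]([C:6](OC(C)C)=[O:3])=[C:5]=[O:1].[C-:8]#[O+:2]`.

The step drawn here, read from left to right, is a loss of carbon monoxide from a furan-2,3-dione to an alpha-oxoketene.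

Two bonds break, O3-C8 and C8-C5, and C8 leaves with O2. C5-C10 rises to a double bond, O3-C6 rises to a double bond, C8-O2 rises to a triple bond, and C10-C6 drops to a single bond.

From these structures one would expect a clear order of events. The forecaster reasoned that a bond between two carbonyl carbons would be long and weak. It reasoned that stretching C8-C5 would let the C5 carbonyl begin to turn into the ketene. The forecaster thought that O3-C8 would resist for longer, with some double-bond character from the lone pairs of O3. It concluded that the path would run in one stage with C8-C5 changing first and O3-C8 following. The forecaster judged that the transition state would sit near the middle of the path. It reasoned that the weak C8-C5 bond and the alkoxy group on C6 would decide the height of the barrier.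

Now to the calculation. Barriers are counted from the minimum at the reactant end of the path; unless something else is named they are given in electronic energy, in the gas phase, at B3LYP-D3(BJ)/def2-SVP. By bond order is meant the Wiberg bond order in the IAO basis.

The two bonds to watch are O3-C8 and C8-C5. Where does the transition state lie? The transition state comes at 45% of the stretch of the path in which the bonds change. The blind forecast that the transition state would be central does not hold: judged by how far the bond changes have come, the transition state is late.

Take O3-C8 and C8-C5 at that saddle point: 45% into the stretch of the path in which the bonds change, the electronic energy at B3LYP-D3(BJ)/def2-SVP in the gas phase stands at 20.7 kcal/mol above the minimum at the reactant end of the path; O3-C8 is 2.06 Å long (bond order 0.24), C8-C5 is 2.05 Å long (0.38). That saddle point gives the step a barrier in electronic energy above the minimum at the reactant end of the path at B3LYP-D3(BJ)/def2-SVP in the gas phase that comes to 20.7 kcal/mol. Beside it stands a barrier in electronic energy above the minimum at the reactant end of the path at ωB97M-V/def2-TZVP//B3LYP-D3(BJ)/def2-SVP in the gas phase that comes to 20.1 kcal/mol. On the height of the climb, the blind forecast of 27.0 kcal/mol for the barrier in electronic energy above the minimum at the reactant end of the path at B3LYP-D3(BJ)/def2-SVP in the gas phase was 6.3 kcal/mol too high.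

Do the two bonds change together or one after the other? The blind forecast that C8-C5 would change before O3-C8 along the path does not hold: along the path O3-C8 changes before C8-C5. At the transition state, O3-C8 is further along than C8-C5. Along the path, O3-C8 reaches half of its change at 24% of the stretch of the path in which the bonds change. Likewise, C8-C5 reaches half of its change at 41% of that stretch.

How many stages does the path have? The blind forecast that the path would run in one stage holds: the path has a single stage.

Then take O3-C8 and C8-C5 once more: 97% into the stretch of the path in which the bonds change, the electronic energy at B3LYP-D3(BJ)/def2-SVP in the gas phase stands at 14.5 kcal/mol above the minimum at the reactant end of the path; O3-C8 is 2.48 Å long (bond order 0.07), C8-C5 is 2.71 Å long (0.04). The point at 97% of that stretch is not the path's end: its energy stands 7.3 kcal/mol above the minimum at the product end of the path. The calculation gives a 7.2 kcal/mol reaction energy in electronic energy between the minima at the two ends of the path at B3LYP-D3(BJ)/def2-SVP in the gas phase.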